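The bonds that change can be read from the labelled reaction `C[C:1]1=[N:9][O:3][C:7](C)([CH3:4])[NH:5]1>>C[C:1]1([CH3:4])[N-:9][O:3][C:7](C)=[NH+:5]1`. The reactant is a five-membered ring of two carbons, two nitrogens and one oxygen, with a carbon-nitrogen double bond and a ring carbon bearing two methyl groups. One of these methyl groups crosses the ring: C7-C4 breaks and C4-C1 forms. The product is drawn with an anionic nitrogen and an iminium nitrogen.

Bond by bond, the Wiberg order (IAO basis, at B3LYP-D3(BJ)/def2-SVP) at the reactant end of the path, then at the transition state, then at the product end: C4-C1 0.00, 0.39, 0.96; C7-C4 0.99, 0.28, 0.00; C7-N5 0.96, 1.12, 1.31; C7-O3 0.92, 1.23, 1.35; C1-N9 1.73, 1.46, 1.04. The migrating methyl carbon is an end of both C7-C4 and C4-C1, and among the bonds that form or break the one furthest along at the transition state is C7-C4, which breaks, at 71% of its change in bond order; the one least far along is C4-C1, which forms, at 41%. Over the bonds that form or break (C4-C1 and C7-C4), and not over those that only change their order, the synchronicity at the transition state comes to 0.73; at 1 all of them would have gone through the same share of their change in bond order.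

Atom by atom, the IAO charge, at B3LYP-D3(BJ)/def2-SVP, in e at the reactant end of the path, the transition state, the product end: N5 -0.38, -0.35, -0.31; C7 0.33, 0.34, 0.36; C4 -0.41, -0.62, -0.42; C1 0.22, 0.24, 0.25; N9 -0.17, -0.19, -0.43; O3 -0.30, -0.12, -0.14. C4 is the carbon of the migrating methyl group, attached to the ring carbon between oxygen and nitrogen in the reactant and to the other ring carbon in the product; in the calculation, C4 is more negative at the transition state than at either end of the path: by 0.21 e than at the reactant end, by 0.20 e than at the product end. O3 is the ring oxygen, placed between the nitrogen N9 and the carbon C7 that the methyl group leaves, and the largest shift toward positive charge among the labelled atoms on the way to the transition state is O3's: 0.18 e. Added up over the changing bonds that end at one atom, the Wiberg orders at the reactant end of the path, at the transition state and at the product end come to: C4 (C4-C1 and C7-C4): 0.99, 0.67, 0.96, lowest at the transition state. Where a labelled atom with two or more changing bonds is more negative at the transition state than at either end of the path, the sum of these bonds' orders is lowest at the transition state, by 0.10 or more against both ends, in 95 of every 100 such atoms in the steps computed for this set as this one was, neither lowest nor highest by that much in 5, and highest in 0; C4 belongs to the 95 with the lowest sum at the transition state.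

For this transfer of a methyl group between the two ring carbons, the computed path shows an 87.2 kcal/mol barrier in electronic energy above the minimum at the reactant end of the path at ωB97M-V/def2-TZVP//B3LYP-D3(BJ)/def2-SVP in the gas phase.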